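What happens, bond by bond and in energy, when `Cc1nncnn1` adds `C=COC(=O)OC` to give `COC(=O)O[C@H]1C[C@H]2N=N[C@]1(C)N=N2`, and how high is the barrier?

Start with the groups on the reacting atoms. In `C[c:4]1[n:10][n:7][cH:2][n:3][n:1]1`, C4 carries a methyl group and C2 carries only a hydrogen. Each of these two carbons stands between two ring nitrogens: N1 and N10 flank C4, while N3 and N7 flank C2. The six-membered ring holds four nitrogens, joined in the pairs N1-N3 and N10-N7. In `COC(=O)O[CH:6]=[CH2:9]`, C6 carries the oxygen of the carbonate group and C9 is the methylene end of the double bond C6-C9.

Now compare with `COC(=O)O[C@@H:6]1[C@@:4]2(C)[N:10]=[N:7][C@H:2]([N:3]=[N:1]2)[CH2:9]1`. C4-C6 forms and C2-C9 forms, so two bonds form. C6-C9 drops to a single bond. N1-N3 and N10-N7 rise to double bonds. The four ring bonds C4-N1, C4-N10, N3-C2 and N7-C2 drop to single bonds. In the drawn product C4 keeps its methyl group and C6 keeps the carbonate oxygen, C2 keeps its hydrogen, and C9 stays a methylene carbon.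

As drawn, from left to right, this step is a Diels-Alder reaction of an azine with an alkene.

The forecaster reasoned that the four ring nitrogens would pull electron density from C2 and C4. The forecaster expected the oxygen on C6 to enrich the double bond and to make C9 its nucleophilic end. C2 should be the more electrophilic ring carbon, and the methyl group on C4 should donate a little electron density to its carbon. On that reasoning C2-C9 should change before C4-C6. The forecaster judged that neither partner would be polar enough to stabilise a discrete intermediate. It expected the path to run in one stage through a single transition state. The forecaster reasoned that the forming bonds would make the step strongly exothermic, so the transition state should be early. For the height, the forecaster argued that a good orbital match would keep the barrier down. It reasoned that the carbonate oxygen would be a weaker donor than an ether oxygen since its lone pair would be shared with the carbonyl group. It thought that this weak donor and the methyl group on C4 would raise the barrier somewhat, and it guessed a single value for the barrier.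

Now to the path itself. For all the energies that come next, barriers are counted from the complex of the two partners; unless something else is named they are given in electronic energy, in the gas phase, at B3LYP-D3(BJ)/def2-SVP. For the bonds, the charges are IAO charges and the bond orders are of Wiberg's kind, in the IAO basis.

The first thing to look at in the molecule is the pair C4-C6 and C2-C9 at the crest of the energy profile. 51% into the stretch of the path in which the bonds change, the electronic energy at B3LYP-D3(BJ)/def2-SVP in the gas phase stands at 19.7 kcal/mol above the complex of the two partners; C4-C6 is 2.25 Å long (bond order 0.30), C2-C9 is 2.02 Å long (0.44).

Where does the transition state lie? The transition state lies at 53% of the stretch of the path in which the bonds change.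

How high is this saddle point? The calculation gives a 19.7 kcal/mol barrier in electronic energy above the complex of the two partners at B3LYP-D3(BJ)/def2-SVP in the gas phase. Beside it stands a 21.9 kcal/mol barrier in electronic energy above the complex of the two partners at ωB97M-V/def2-TZVP//B3LYP-D3(BJ)/def2-SVP in the gas phase. As to the height, the blind forecast of 21.0 kcal/mol for the barrier in electronic energy above the complex of the two partners at B3LYP-D3(BJ)/def2-SVP in the gas phase lies 1.3 kcal/mol over the calculated value and counts as a hit. The blind forecast that the transition state would be early does not hold: judged by how far the bond changes have come, the transition state is central. For the shape of the path, the forecast that the path would run in one stage holds: the path has a single stage.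

Do C2-C9 and C4-C6 change together or one after the other? C2-C9 reaches half of its change at 54% of the stretch of the path in which the bonds change, and C4-C6 reaches half of its change at 65% of that stretch. On the sequence, the blind forecast that C2-C9 would change before C4-C6 along the path has the numbers leaning in its favour: they put C2-C9 ahead, though not by enough on every measure for a firm call.

The next thing to look at is the same pair of bonds on the other side of the saddle point. 75% into the stretch of the path in which the bonds change, the electronic energy at B3LYP-D3(BJ)/def2-SVP in the gas phase stands at 11.4 kcal/mol above the complex of the two partners; C4-C6 is 2.03 Å long (bond order 0.59), C2-C9 is 1.74 Å long (0.78). At 75% of that stretch the path is not yet at its end: the energy there lies 21.7 kcal/mol above the minimum at the product end of the path. The step comes out with a -10.3 kcal/mol reaction energy in electronic energy between the minima at the two ends of the path at B3LYP-D3(BJ)/def2-SVP in the gas phase. This step's reaction energy is better taken from ωB97M-V/def2-TZVP, which on the same geometries gives -16.2 kcal/mol.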